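A: Here is the step, a ketone meeting a ruthenium hydride: `CCC[C:3](c1ccc2c(c1)C(C)(C)CO2)=[O:1].[RuH:6]<-1<-2<-3<-4<-56(<-[cH]7[c]5(C(C)C)[cH]4[cH]1[c]2([cH]73)C)<-[NH2:5]CC[N]6S(=O)(C)=O>>CCC[C@@H:3](c1ccc2c(c1)C(C)(C)CO2)[OH:1].[Ru:6]<-1<-2<-3<-4<-56([NH:5]CC[N]6S(=O)(=O)C)<-[cH]6[cH]1[c]2([cH]5[cH]3[c]64C)C(C)C`. In the drawing C3-H6 and O1-H5 form, and Ru6-H6 and N5-H5 break.

B: As drawn, the step is a transfer of two hydrogens, one from ruthenium and one from nitrogen, to a carbonyl group.

A: Then H6 starts on Ru6, H5 starts on N5, and O1 starts on C3 of the ketone.

B: Both energies and geometries come from OrbMol v2, a neural network potential.

A: What else sits on the metal?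

B: The ligands on Ru6 at the start include cymene and a mesylated ethylenediamine. N5 is the amine end of that diamine, and the mesyl group sits on the other nitrogen.

A: And what does C3 carry besides O1?

B: A propyl chain and an aromatic ring, which is fused to an oxygen ring with a gem-dimethyl carbon. At the end C3 is a stereocentre holding O1, the former H6 and those two groups.

A: The drawing leaves some things open. Which side of C3 takes H6?

B: The aromatic ring on C3 faces the ring ligand of Ru6, and the opposite arrangement was not computed.

A: How do the partners stand to each other?

B: The two drawn molecules lie together as one complex at the start and at the end.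

A: This is one step of the cycle, from a complex taken as already formed.

B: What do we get for the shape in the first minimum and in the second minimum?

A: No bond lengths are given for the start and the end, as too few were checked.

B: How far has H6 travelled at the transition state?

A: C3-H6 stands at 1.23 Å at the transition state, and Ru6-H6 is 1.96 Å in the transition structure.

B: And H5, between N5 and O1?

A: At the saddle point O1-H5 measures 1.35 Å, and N5-H5 is 1.16 Å at the saddle point.

B: What about the carbonyl and the link from the metal to the amine?

A: O1-C3 is 1.33 Å in the transition structure, and Ru6-N5 stands at 2.09 Å at the saddle point.

B: What angles do the travelling hydrogens make?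

A: The angle Ru6-H6-C3 measures 148° in the transition structure, and at the transition state the angle N5-H5-O1 comes to 167°.

B: How would you sum up that saddle point?

A: At the saddle point the hydride lies nearer to carbon than to the metal but still bridges both, and the proton is on the move.

B: Does the path pause anywhere on its way to the product?

A: The path runs through to the alcohol, and it is less sure that no ion pair, with the hydride alone moved, lies on the way behind a saddle point of its own.

B: And the energies?

A: OrbMol v2 was fitted to ωB97M-V/def2-TZVPD; a small network taught at this level on similar steps corrected the electronic energies.

B: Zero-point energy is not part of the electronic energies, and a hydrogen moves in this step.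

A: Counting starts at the starting form, in gas-phase electronic energy.

B: This step has an 18.4 kcal/mol barrier.

A: The start is one located arrangement of the partners, in one conformer, which need not be the lowest.

B: Where does the end lie?

A: The second minimum sits 6.6 kcal/mol above the first, leaving 11.8 kcal/mol for the reverse step.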